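`[BH3-:7][NH3+:6].c1cc(C[CH:8]=[O:1])co1`

Bonds to make: H6-O1 and H7-C8. Bonds to break: H6-N6 and B7-H7. In the same step, C8-O1 drops to a single bond. The full scheme with its labels, for when I come back to this: `[BH3-:7][NH3+:6].c1cc(C[CH:8]=[O:1])co1>>[BH2:7][NH2:6].c1cc(C[CH2:8][OH:1])co1`.

Now the reactants, one at a time. One is ammonia borane, `[BH3-][NH3+]`, labelled `[BH3-:7][NH3+:6]`. B7 and N6 are bonded to each other, with a formal minus charge on B7 and a formal plus charge on N6. B7 carries three hydrogens, one of them H7. N6 also carries three hydrogens, one of them H6. Neither atom has a carbon group on it.

The other reactant is an aldehyde, `O=CCc1ccoc1`, labelled `c1cc(C[CH:8]=[O:1])co1`. C8 is the carbonyl carbon and O1 the carbonyl oxygen. O1 is bonded to C8 and to nothing else. C8 bears one hydrogen and a methylene group, and that methylene links it to a furan ring. The furan is a five-membered ring with one oxygen, and the methylene is attached to a ring carbon that has no bond to the ring oxygen.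

Where everything ends up: one product is aminoborane, `[BH2:7][NH2:6]`, uncharged as drawn. B7 and N6 are still joined, and each keeps two hydrogens. The other product is an alcohol, `[OH:1][CH2:8]Cc1ccoc1`. C8 is now a methylene carbon carrying the former H7, its original hydrogen, O1 and the side-chain methylene. O1 is the oxygen of a hydroxyl group and carries the former H6. The furan ring and the side-chain methylene are drawn unchanged, with a two-carbon chain now running from the ring to the hydroxyl group.

A card of this reaction's class is counted over 43 reactions that we have computed ourselves, each with a path that joins its two ends; each is, as drawn, a transfer of two hydrogens from an amine borane to a carbonyl group; all of them pair ammonia borane or an amine borane with an aliphatic aldehyde; of this reaction the same holds, and the card was counted without it. Energies are electronic energies at ωB97M-V/def2-TZVP//B3LYP-D3(BJ)/def2-SVP in the gas phase; a barrier counts from the separated molecules. Eight of ten barriers of the card lie between 0.8 kcal/mol and 5.4 kcal/mol; the median, 2.9 kcal/mol, is the estimate for this reaction. With each member left out in turn, the median of the others misses its barrier by 1.8 kcal/mol on the mean and comes within two kcal/mol for 65% of them. Calculated, this reaction's barrier is 2.3 kcal/mol. This barrier lies inside the span in which eight of ten of the card's barriers lie. The estimate came out 0.6 kcal/mol too high, a miss smaller than the card's mean error of 1.8 kcal/mol. At the saddle point, for H6-O1 the card's middle eight tenths run from 1.33 Å to 1.41 Å; the median of all, 1.38 Å, is the estimate; the calculated length, 1.37 Å, lies 0.01 Å from it; for H7-C8 the card's middle eight tenths run from 1.36 Å to 1.42 Å; the median of all, 1.39 Å, is the estimate; the calculated length, 1.38 Å, lies 0.01 Å from it; for H6-N6 the card's middle eight tenths run from 1.13 Å to 1.16 Å; the median of all, 1.14 Å, is the estimate; the calculated length, 1.15 Å, lies 0.01 Å from it; for B7-H7 the card's middle eight tenths run from 1.35 Å to 1.38 Å; the median of all, 1.37 Å, is the estimate; the calculated length, 1.37 Å, lies 0.00 Å from it. Estimate and calculation alike have the two forming bonds equally long to within 0.03 Å. By how far its bonds have changed, this is an early transition state.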